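`C[N+:3]([B-:6](F)(F)[CH2:9][C:4](c1cccc(C#N)c1)=[CH2:1])=[CH2:7]`

Both reactions share one framework and one bond reorganisation. N3 carries a methyl group, a double bond to the methylene carbon C7 and a bond to B6, with the formal positive charge on N3 and the formal negative charge on B6. B6 holds two fluorine atoms and the methylene carbon C9, and C9 is bonded to C4, which has a double bond to the terminal carbon C1. The reaction, drawn here for the 3-cyanophenyl member, is `C[N+:3]([B-:6](F)(F)[CH2:9][C:4](c1cccc(C#N)c1)=[CH2:1])=[CH2:7]>>C[N:3]([B:6](F)F)[CH2:7][CH2:1][C:4](c1cccc(C#N)c1)=[CH2:9]`. C1-C7 forms and C9-B6 breaks in the same step, while C1-C4 drops to a single bond, C4-C9 rises to a double bond and N3-C7 drops to a single bond. At the transition state the reacting atoms form a ring of six atoms, in a boat shape in each member.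

One group differs: the aryl group on C4 is 3-cyanophenyl in one reactant and 2-fluorophenyl in the other, `[CH2:1]=[C:4]([CH2:9][B-:6](F)(F)[N+:3](=[CH2:7])C)c1ccccc1F`. C4 keeps its three neighbours and gains or loses no bond partner. It stands next to C1, which gains a bond, and next to C9, which loses one. What does this exchange do to the barrier? What happens at C1 and at C9 at the saddle point? Where does each step end?

What follows is electronic energy at ωB97M-V/def2-TZVP on geometries from B3LYP-D3(BJ)/def2-SVP in the gas phase, with each barrier counted from the reactant at its lowest located minimum, wherever nothing else is named. From the 3-cyanophenyl member to the 2-fluorophenyl member the barrier in electronic energy above the reactant at its lowest located minimum at ωB97M-V/def2-TZVP//B3LYP-D3(BJ)/def2-SVP in the gas phase goes down by 1.1 kcal/mol, from 18.0 kcal/mol to 16.9 kcal/mol.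

Now the two saddle points, with the bonds taken one at a time. By bond order is meant the Wiberg bond order in the IAO basis, by charge the IAO charge, at B3LYP-D3(BJ)/def2-SVP. The transition state is central in both members. The bond to ask about next is C1-C7, the new bond at the carbon beside the aryl-bearing atom. At its carbon end the calculation places a charge of -0.33 e on C1 at the transition state of the 3-cyanophenyl member, beside a charge of -0.31 e on C1 at the transition state of the 2-fluorophenyl member. The other bond is C9-B6, on the far side of C4. How do the two members compare at C9, at B6 and at C7, and how evenly do their bonds change? The two members are about the same in the mean share of their change in bond order that the two forming and breaking bonds have made, the charge on C9, the charge on B6, the charge on C7 and the synchronicity, all at the transition state.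

Where does the step end, with C7 bonded to C1 and boron left with three neighbours? The reaction energy in electronic energy between the reactant and the product, each at its lowest located minimum at ωB97M-V/def2-TZVP//B3LYP-D3(BJ)/def2-SVP in the gas phase for the 3-cyanophenyl member, -23.8 kcal/mol, and that for the 2-fluorophenyl member, -24.3 kcal/mol, are about the same.

How does the barrier comparison look on the geometry's own functional and basis? The barrier in electronic energy above the reactant at its lowest located minimum at B3LYP-D3(BJ)/def2-SVP in the gas phase for the 3-cyanophenyl member, 13.6 kcal/mol, is higher than that for the 2-fluorophenyl member, 12.4 kcal/mol.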